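Notes to self on this fork. Read the partners off the drawing: `C/[N+:8]([O-:6])=[CH:5]/c1cccc(C#N)c1` and `N#CC[C:9]#[CH:7]`. In the first, C5 carries one hydrogen and a benzene ring with a cyano group at the meta position. N8 carries a methyl group and O6, with N8 formally positive and O6 formally negative, and C5 and N8 share a double bond. In the second, C7 is the terminal carbon of the triple bond and C9 is the inner one, carrying a cyanomethyl group: a methylene stands between the triple bond and the cyano group.

C5 and O6 must each bond to one of the two alkyne carbons, and there are two ways to pair them. Substituted carbon at carbon: `C/[N+:8]([O-:6])=[CH:5]/c1cccc(C#N)c1.N#CC[C:9]#[CH:7]>>C[N:8]1[O:6][CH:7]=[C:9](CC#N)[C@H:5]1c1cccc(C#N)c1`. Here C5-C9 forms and O6-C7 forms, and the cyanomethyl group ends up on the ring carbon bonded to C5, in `CN1OC=C(CC#N)[C@H]1c1cccc(C#N)c1`. Substituted carbon at oxygen: `C/[N+:8]([O-:6])=[CH:5]/c1cccc(C#N)c1.N#CC[C:9]#[CH:7]>>C[N:8]1[O:6][C:9](CC#N)=[CH:7][C@H:5]1c1cccc(C#N)c1`. Here C5-C7 forms and O6-C9 forms, and the cyanomethyl group ends up on the ring carbon bonded to O6, in `C[N:8]1[O:6][C:9](CC#N)=[CH:7][C@H:5]1c1cccc(C#N)c1`. On either path C5-N8 drops to a single bond, C7-C9 drops from a triple to a double bond, and the product has a ring of five atoms: N8, O6, C5 and the two alkyne carbons.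

Which pairing should come out ahead? The forecaster reasoned that the methylene would insulate the cyano group of the chain, and that the triple bond would behave much like that of an ordinary monosubstituted alkyne. It reasoned that the terminal carbon C7 would carry the larger frontier-orbital coefficients. The forecaster thought that C5 would be the electrophilic end of the nitrone, and that the meta cyano group would lower the empty orbital. In the forecaster's view, that empty orbital meeting the filled orbital of the alkyne should put C5 onto C7 and leave O6 for C9. The forecaster argued that bringing C9 toward C5 would force the cyanomethyl chain against the aryl ring, while bonding C9 to the small oxygen would cost nothing. The forecaster expected that the substituted carbon at oxygen path would have the lower barrier.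

Unless something else is named, an energy here is an electronic energy at ωB97M-V/def2-TZVP on geometries from B3LYP-D3(BJ)/def2-SVP in the gas phase and a barrier is counted from the separated molecules. As for the two barriers in the calculation, the blind forecast that the substituted carbon at oxygen path would have the lower barrier does not hold: the barrier in electronic energy above the separated molecules at ωB97M-V/def2-TZVP//B3LYP-D3(BJ)/def2-SVP in the gas phase on the substituted carbon at oxygen path, 12.4 kcal/mol, and that on the substituted carbon at carbon path, 12.6 kcal/mol, are about the same.

How far has each path come at its saddle point? Bond orders are Wiberg bond orders in the IAO basis, at B3LYP-D3(BJ)/def2-SVP. At each transition state the reacting atoms form a ring of five atoms. Take the pair C5-C9 and O6-C7: C5-C9 has made 32% of its change in bond order at the transition state of the substituted carbon at carbon path, and O6-C7 has made 34% of its change in bond order. Between these two bonds, O6-C7 and C5-C9 are about equally far along at the transition state of the substituted carbon at carbon path. Now the pair C5-C7 and O6-C9: C5-C7 has made 34% of its change in bond order at the transition state of the substituted carbon at oxygen path, and O6-C9 has made 31% of its change in bond order. The transition state is early in both paths. The two paths are about the same in the mean share of their change in bond order that the two forming bonds have made and the synchronicity, all at the transition state.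

Back to the energies. Computed side by side, the barrier in electronic energy above the separated molecules at ωB97M-V/def2-TZVP//B3LYP-D3(BJ)/def2-SVP in the gas phase of the substituted carbon at carbon path and that of the substituted carbon at oxygen path lie 0.2 kcal/mol apart, which counts as about the same. For the pair of paths, the substituted carbon at oxygen path and the substituted carbon at carbon path lie too close to name a winner. On the product side, the reaction energy in electronic energy between the separate, relaxed molecules of the two sides at ωB97M-V/def2-TZVP//B3LYP-D3(BJ)/def2-SVP in the gas phase on the substituted carbon at oxygen path, -50.6 kcal/mol, and that on the substituted carbon at carbon path, -50.1 kcal/mol, are about the same. For the geometry method's own barriers, the barrier in electronic energy above the separated molecules at B3LYP-D3(BJ)/def2-SVP in the gas phase on the substituted carbon at oxygen path, 8.4 kcal/mol, and that on the substituted carbon at carbon path, 8.2 kcal/mol, are about the same.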